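`CC[C:9]#[N+:4][N-:5]C.COC(=O)C[N:6]=[CH2:8]`

Two bonds have to be made here, C9-N6 and N5-C8, and the reaction as drawn is `CC[C:9]#[N+:4][N-:5]C.COC(=O)C[N:6]=[CH2:8]>>CC[C:9]1=[N:4][N:5](C)[CH2:8][N:6]1CC(=O)OC`. No bond has to be cut outright: C9-N4 is drawn as a triple bond on the left and as a double bond on the right, and N6-C8 drops to a single bond. One partner, `CC[C:9]#[N+:4][N-:5]C`, is a chain of three atoms, C9, N4 and N5, with the positive charge drawn on N4 and the negative charge on N5. C9 carries an ethyl group and N5 a methyl group. The other partner, `[CH2:8]=[N:6]CC(=O)OC`, has its double bond between N6 and C8. C8 is a methylene end, and N6 carries a methylene group joined to the methyl ester. The two ends of the chain have to bond to the two ends of that double bond: C9 to N6 and N5 to C8. The product, `CC[C:9]1=[N:4][N:5](C)[CH2:8][N:6]1CC(=O)OC`, is a five-membered ring of C9, N4, N5, C8 and N6, with the ethyl group on C9, the methyl group on N5 and the ester side chain on N6.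

The step drawn here, read from left to right, is a 1,3-dipolar cycloaddition of a nitrile imine to an imine.

For the numbers that come next, unless something else is named, barriers are counted from the complex of the two partners and given in electronic energy, in the gas phase, at B3LYP-D3(BJ)/def2-SVP. Also, bond orders are Wiberg bond orders in the IAO basis and charges are IAO charges.

The two distances to keep an eye on are C9-N6 and N5-C8, and the calculation has them here: at 2% of the stretch of the path in which the bonds change, the electronic energy at B3LYP-D3(BJ)/def2-SVP in the gas phase is 4.0 kcal/mol above the complex of the two partners, with C9-N6 at 2.76 Å (bond order 0.04), N5-C8 at 2.68 Å (0.07). Where does the transition state lie on this path? The transition state is reached at 42% of the stretch of the path in which the bonds change. How high is it? The calculation finds an 8.3 kcal/mol barrier above the complex of the two partners, in electronic energy at B3LYP-D3(BJ)/def2-SVP in the gas phase. Beside that figure stands a 10.7 kcal/mol barrier above the complex of the two partners, in electronic energy at ωB97M-V/def2-TZVP//B3LYP-D3(BJ)/def2-SVP in the gas phase. How far have the two new bonds come by then, going by bond order? The two forming bonds have made 25% of their change in bond order at the transition state, on average: by that measure (under 40% early, over 60% late) it is early; where it lies on the way, in per cent of the stretch, is another measure. The path runs in one stage.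

Do C9-N6 and N5-C8 change together or one after the other? Along the path N5-C8 and C9-N6 change together. In figures, C9-N6 is half changed at 62% of the stretch of the path in which the bonds change, and N5-C8 is half changed at 58% of that stretch.

Now the pair C9-N6 and N5-C8 once more: at 75% of the stretch of the path in which the bonds change, the electronic energy at B3LYP-D3(BJ)/def2-SVP in the gas phase is 11.4 kcal/mol below the complex of the two partners, with C9-N6 at 1.83 Å (bond order 0.73), N5-C8 at 1.81 Å (0.74). The path goes on beyond the point at 75% of that stretch: the energy there is still 40.7 kcal/mol above the minimum at the product end of the path. The step comes with a reaction energy of -52.1 kcal/mol between the minima at the two ends of the path, in electronic energy at B3LYP-D3(BJ)/def2-SVP in the gas phase.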